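`Br[C:8]#[N+:6][O-:3].CN(C)[C:7]#[N:5]`

Bromine sits on C8, the carbon end of the nitrile oxide `Br[C:8]#[N+:6][O-:3]`, whose N6 carries the formal plus charge and whose O3 carries the formal minus charge. A dimethylamino group sits on C7, the carbon of the cyano group in `CN(C)[C:7]#[N:5]`, and N5 is the terminal nitrogen of that group. The product as drawn is `CN(C)[c:7]1[o:3][n:6][c:8](Br)[n:5]1`. The step drawn here, read from left to right, is a 1,3-dipolar cycloaddition of a nitrile oxide to a cyano group. Two bonds form: C8-N5 joins the carbon of the nitrile oxide to the nitrogen of the cyano group, and O3-C7 joins the oxygen of the nitrile oxide to the cyano carbon. C8-N6 is drawn as a triple bond in the nitrile oxide and N5-C7 as a triple bond in the cyano group; on the product side, both are bonds of the ring. The product is one neutral molecule built on a ring of five atoms: C7, O3, N6, C8 and N5. The formal charges of the nitrile oxide are gone from its drawing. Energies, geometries and harmonic frequencies alike come from B3LYP-D3(BJ)/def2-SVP, gas phase; in this class two molecules become one; a reaction energy here is the product side's energy less the reactant side's, taken between the separate, relaxed molecules of the two sides. The correction of this step is +3.9 kcal/mol: its reaction energy is -70.5 kcal/mol in electronic energy and -66.6 kcal/mol with zero-point energy. Every vibration keeps some energy even at absolute zero, its zero-point energy; two molecules end as one, so free motion has turned into further vibrations, and the product side holds more zero-point energy. Class aside, over 22,029 computed steps in which two molecules become one, none larger than 28 non-hydrogen atoms, the corrections centre on a median of +4.5 kcal/mol, with four in five between +3.4 kcal/mol and +5.6 kcal/mol; a step of an unknown class can go by this: add 4.5 kcal/mol to its electronic reaction energy, give or take 1.1 kcal/mol. That count is mostly of cycloadditions, though, and a whole class of any kind can lie outside its margin. In this one class 66 steps are counted: median correction +4.1 kcal/mol, four fifths of them between +3.7 kcal/mol and +5.3 kcal/mol; this step's own correction lies inside that range. To estimate the reaction energy with zero-point energy of a further step of this class, add 4.1 kcal/mol to its electronic reaction energy and allow 1.2 kcal/mol, that range's farthest reach from its median; a margin here is on the correction alone, not on the reaction energy's own accuracy. Here the rule by the count of molecules yields -66.0 kcal/mol and the calculation -66.6 kcal/mol: a gap of 0.6 kcal/mol, inside that rule's margin of 1.1 kcal/mol. The class's rule on this step: -70.5 kcal/mol plus 4.1 kcal/mol gives -66.4 kcal/mol, 0.2 kcal/mol from the computed -66.6 kcal/mol, inside the class's margin of 1.2 kcal/mol; of the two the class's rule lands nearer.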